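Groups at the reacting atoms, as drawn in `CC(C)([C:5](C)=[O:4])[CH:8](N)[OH:6]>>CC(C)([CH:5](C)[OH:4])[C:8](N)=[O:6]`: C5 is a ketone carbon, double-bonded to O4 and carrying a methyl group; C8 bears an amino group, a hydroxyl group made of O6 and H6, and the hydrogen H8. Between C5 and C8 stands one carbon with two methyl groups and no hydrogen. The steps classed with this one are steps that start from one molecule, taken from two public data sets and computed anew; they share one pattern of bonds with it: a carbon-hydrogen bond forms, a hydrogen-oxygen bond forms, a carbon-hydrogen bond breaks, a hydrogen-oxygen bond breaks, a carbon-oxygen single bond becomes a double bond and a carbon-oxygen double bond becomes a single bond. In the steps of one class the same bonds change and the same ones share an atom; the members have at most 10 non-hydrogen atoms. The reactant `C[C:5](=[O:4])C(C)(C)[CH:8](N)[OH:6]` is a single molecule holding both functions: the ketone on one side of that quaternary carbon, the hemiaminal carbon on the other. H8 passes from carbon to carbon: C8-H8 breaks and C5-H8 forms. H6 passes from oxygen to oxygen: O6-H6 breaks and O4-H6 forms. C8-O6 rises to a double bond, and C5-O4 drops to a single bond. At the saddle point the reacting atoms form a ring of six atoms: C5, H8, C8, O6, H6 and O4. New in the product `C[CH:5]([OH:4])C(C)(C)[C:8](N)=[O:6]`: C5 is a secondary alcohol carbon bearing the former H8, its methyl group and the hydroxyl group of O4 and the former H6, and C8 is the carbonyl carbon of a primary amide, double-bonded to O6. The geometries come from B3LYP-D3(BJ)/def2-SVP; the barriers, electronic energies in the gas phase, count from the minimum at the reactant end of the path. At B3LYP/def2-SVP this step's barrier is 46.0 kcal/mol, at B3LYP-D3(BJ)/def2-SVP 45.1 kcal/mol: a move by -0.9 kcal/mol. The 80 steps of its class computed alike show -0.5 kcal/mol in the median for that change, eight of ten between -1.2 kcal/mol and +0.1 kcal/mol: this step lies inside that span. From B3LYP/def2-SVP to B3LYP-D3(BJ)/def2-SVP the class hardly moves in the median, by -0.5 kcal/mol; a next step of this class computed alike is best given the allowance: 0.7 kcal/mol around its barrier at B3LYP/def2-SVP with the median added, which held for eight of ten or more of the counted steps. Taken as it is, this step's barrier at B3LYP/def2-SVP misses the one at B3LYP-D3(BJ)/def2-SVP by 0.9 kcal/mol; with the median added it reads 45.5 kcal/mol and misses by 0.4 kcal/mol: within the allowance. This step is itself among the 80 steps counted.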